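Colleagues, here is the step on the board: `O=c1c(-c2ccc(O)cc2)coc2cc(OC[C@@H](CO)[OH:5])ccc12.CN(C)c1cc[n+:3]([C:8](C)=O)cc1.CC(=O)[O-:6]>>C[C:8](=O)[O:5][C@H](CO)COc1ccc2c(=O)c(-c3ccc(O)cc3)coc2c1.CC(=O)[OH:6].CN(C)c1cc[n:3]cc1`. The drawing shows an acyl transfer from an acyl pyridinium ion to an alcohol, with a carboxylate taking the proton. The forecaster pictured a tight ion pair on the reactant side, with the acetate held between the charged ring and the hydroxyl group by electrostatic attraction.

Let us read the drawing with that in mind. C8 is the carbonyl carbon of the acetyl group, bonded to the ring nitrogen N3, and this ring carries the positive charge. O5 is the oxygen on the secondary carbon of the side chain of the substrate, and it bears H5. O6 belongs to the acetate, which carries the negative charge. Two bonds form, O5-C8 and H5-O6. Two bonds break, C8-N3 and O5-H5.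

The forecaster reasoned that strong stabilisation of the ion pair would raise the barrier. It judged the acyl carbon to be very electrophilic, with the dimethylamino group tempering this somewhat. It assumed the secondary alcohol to be slightly hindered. The forecaster argued that acetate would make the oxygen alkoxide-like as the proton moves, and it reasoned that this would greatly assist the attack. The barrier should then mainly reflect distortion of the ion pair, pyramidalisation at C8 and some lost attraction between the ions.

The forecaster reasoned that the aminopyridine would be so good a leaving group that C8-N3 should be substantially stretched at the transition state. It also expected the proton to be largely transferred to acetate, and it reasoned that this would make O5 a strong nucleophile. The forecaster concluded that the forming O5-C8 bond should be fairly advanced and should stay clearly longer than the final ester bond.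

Now we turn to the calculation. Both geometries and energies stem from OrbMol v2, a neural network potential. The potential stands in for ωB97M-V/def2-TZVPD. Electronic energies were corrected by a small network trained on related steps at the potential's target DFT level. For all that comes now, barriers start from the path's first minimum, as gas-phase electronic energy; at the start of the path the molecules form one complex.

How high does the step stand? We write down a barrier of 6.6 kcal/mol. The blind forecast of 11.0 kcal/mol for the barrier ended up 4.4 kcal/mol too high. Across the whole step we note a reaction energy of -19.3 kcal/mol, between the two end minima, where the products remain together as one complex. A single conformer and arrangement of the partners was followed, and a lower one may exist.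

Next we take the changing bonds one at a time, with the proton H5 on the left of the board. There we put O5-H5 at 0.99 Å at the start of the path. Beside it goes O5-H5 at 1.13 Å at the saddle, along with an H5-O6 separation of 1.30 Å in the transition state. On the right we add H5-O6 at 0.98 Å at the product end of the path. For how far each bond has come, bond orders are of Wiberg's kind, by GFN2-xTB. For the proton we have O5-H5 with a bond order of 0.50 in the transition state and H5-O6 with a bond order of 0.32. By both lengths and bond orders, the proton is less far transferred to acetate at the saddle than the forecaster expected.

Now the attacking oxygen and the carbonyl carbon. The computed structure has O5-C8 of length 1.87 Å in the transition structure. The forecast of 1.70 Å for O5-C8 came out 0.17 Å too short. For this pair of atoms we also write O5-C8 at 1.36 Å at the path's end, and then O5-C8 with a bond order of 0.37 at the transition state.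

The bond to the ring nitrogen remains. We put up C8-N3 at 1.48 Å in the path's first minimum, and beside it C8-N3 with a bond order of 0.78 in the transition state. The computed structure has C8-N3 of length 1.56 Å at the saddle. The guess of 1.85 Å for C8-N3 came out 0.29 Å too long. The electronic energies hold no zero-point energy, and a hydrogen moves in this step. The drawing leaves out a hydrogen bond from a hydroxyl hydrogen of the substrate to a carboxylate oxygen of the acetate, present at the start and at the transition state. The path ends with the pyridine off the carbon, and a shallow adduct in between cannot be ruled out at the reference level.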